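`c1ccc([N+:7](=[CH2:6])[O-:9])cc1.CO[C:2]#[CH:3]>>CO[C:2]1=[CH:3][O:9][N:7](c2ccccc2)[CH2:6]1`

`CC[N+:7](=[CH2:6])[O-:9].CO[C:2]#[CH:3]>>CC[N:7]1[CH2:6][C:2](OC)=[CH:3][O:9]1`

The pair shown is made of two reactions of a single class: from left to right as drawn, a 1,3-dipolar cycloaddition of a nitrone to an alkyne each time.

The phenyl member and the ethyl member share the same alkyne, methoxyacetylene, in which C2 carries the methoxy group and C3 carries a hydrogen. Both also share the same nitrone unit: a methylene carbon, C6, double-bonded to N7, with O9 on N7. On the left-hand side of each reaction stand two separate molecules: the nitrone, with a positive charge on N7 and a negative charge on O9, and the alkyne, with a triple bond between C2 and C3. On the right-hand side stands one neutral molecule with a ring of five atoms: C2, C3, O9, N7 and C6. The right-hand side has two new bonds, C6-C2 and O9-C3. C6-N7 drops to a single bond. C2-C3 is a double bond on the right-hand side, and the triple bond is gone. The one group that changes is the group on N7: a phenyl ring in the phenyl member, bonded through a ring carbon, and an ethyl group in the ethyl member, bonded through its methylene carbon. On both sides that group stands directly on N7, an atom whose bonds change. On the right-hand side N7 is a ring atom and the group lies outside the ring.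

The same structures, those optimised in the gas phase, are used in both media; the level B3LYP-D3(BJ)/def2-SVP and electronic energy are common to the four reaction energies; which member has the lower, that is the more negative, reaction energy is said only for differences above 1.0 kcal/mol; right-hand side less left-hand side, taken between the separate, relaxed molecules of the two sides: that is either member's reaction energy.

The phenyl member has a reaction energy of -58.4 kcal/mol in the gas phase, the ethyl member one of -53.6 kcal/mol: a difference of 4.8 kcal/mol, and the phenyl member lies lower.

In a conductor-like polarizable continuum model of acetonitrile, -53.7 kcal/mol is computed as the reaction energy of the phenyl member, -48.8 kcal/mol as that of the ethyl member: a difference of 4.9 kcal/mol, and the phenyl member lies lower.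

The difference, the ethyl member's reaction energy less the phenyl member's, is itself a reaction energy: that of a formal exchange, the ethyl member's reaction run forwards and the phenyl member's run backwards.

Between the gas phase and the conductor-like model of acetonitrile the shifts in reaction energy are +4.7 kcal/mol for the phenyl member, +4.8 kcal/mol for the ethyl member; that takes the difference from +4.8 kcal/mol to +4.9 kcal/mol: a change of 0.1 kcal/mol.

From 307 reactions of this class 301 pairs were formed and counted: one reaction energy shifts by 5.4 kcal/mol and a pair's difference by 0.4 kcal/mol (median sizes); in eight pairs out of ten the difference changes by 1.0 kcal/mol at most; ranking is possible in the gas phase for 193 pairs: in the conductor-like model of acetonitrile the ranking comes out the same in 174, opposite in none, too close to call in 19; this pair was itself counted.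

If the pair is a new one of this class, no correction is applied: the difference in the gas phase is taken over in the conductor-like model of acetonitrile, and eight times out of ten that misses by 1.0 kcal/mol or less; the ranking is kept in 174 of 193 ranked pairs; single reaction energies are shifted at least twice as much, 5.4 kcal/mol against 0.4 kcal/mol in the median; what is measured is the change of medium, not the error of the continuum model.

In this pair the difference changes by 0.1 kcal/mol, within the rule's 1.0 kcal/mol; and the phenyl member keeps the lower reaction energy from the gas phase to the conductor-like model of acetonitrile.

How often such an estimate holds was counted on some computed cases of the class; for further cases it may hold less often.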